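Notes to self, reading the groups off the drawing of `C[CH:6]=[O:3].CC(N)[CH:9](N)[OH:8]>>C[CH2:6][OH:3].CC(N)[C:9](N)=[O:8]`: C6 is an aldehyde carbon, double-bonded to O3 and carrying a methyl group and one unnamed hydrogen, while C9 carries an amino group, H9 and the hydroxyl oxygen O8 with its H8, and the carbon next to C9 carries another amino group and a methyl group. Sorted by what happens to the bonds, this step stands with steps that start from two molecules, from a public data set, recomputed alike, in which likewise a carbon-hydrogen bond forms, a hydrogen-oxygen bond forms, a carbon-hydrogen bond breaks, a hydrogen-oxygen bond breaks, a carbon-oxygen single bond becomes a double bond and a carbon-oxygen double bond becomes a single bond. In the steps of one class the same bonds change and the same ones share an atom; the members have at most 9 non-hydrogen atoms. The aldehyde is acetaldehyde, `C[CH:6]=[O:3]`. Its partner, `CC(N)[CH:9](N)[OH:8]`, is a three-carbon chain with amino groups on two neighbouring carbons. Two hydrogens pass between the molecules. H9 goes from carbon to carbon: C9-H9 breaks and C6-H9 forms. H8 goes from oxygen to oxygen: O8-H8 breaks and O3-H8 forms. C9-O8 rises to a double bond, and C6-O3 drops to a single bond. At the saddle point the reacting atoms form a ring of six atoms: C6, H9, C9, O8, H8 and O3. New in the products: ethanol, `C[CH2:6][OH:3]`, has the former H9 on C6 and a hydroxyl group made of O3 and the former H8, and the other product, `CC(N)[C:9](N)=[O:8]`, has an amide group whose carbon C9 now bears the double-bonded O8. Gas phase, electronic energies, barriers from the separated molecules; the geometries come from B3LYP-D3(BJ)/def2-SVP. From B3LYP/def2-SVP to B3LYP-D3(BJ)/def2-SVP this step's barrier goes from 22.4 kcal/mol to 17.3 kcal/mol: by -5.1 kcal/mol. In its class, 30 steps computed alike, the same change comes to -4.2 kcal/mol in the median and to between -5.1 kcal/mol and -3.3 kcal/mol in eight of ten: this step lies at the lower edge of that span. The barrier at B3LYP-D3(BJ)/def2-SVP of a next step computed alike is estimated by its barrier at B3LYP/def2-SVP with the class's median added, give or take 0.9 kcal/mol: of the steps counted, eight of ten or more bear that out. Left as it stands, this step's 22.4 kcal/mol at B3LYP/def2-SVP lies 5.1 kcal/mol from its barrier at B3LYP-D3(BJ)/def2-SVP; the sum with the median, 18.2 kcal/mol, is 0.9 kcal/mol off, within the allowance. This step is one of the 30 steps counted.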